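In the reactant `N#Cc1cccc(-c2cn[c:1]([N:4]=[N+:8]=[N-:5])[n:3]c2)c1`, C1 of a pyrimidine ring carries an azide group, attached through N4, with N8 as the central nitrogen of the chain and N5 at its end. C1 stands between two ring nitrogens: N3, which takes part in the reaction, and a second one that carries no label. As drawn, N8 bears a formal positive charge and N5 a formal negative charge. Neither ring nitrogen bears a substituent, and each has a ring carbon with a hydrogen as its other neighbour. The one other substituent of the pyrimidine stands on the ring carbon para to C1: a phenyl ring joined there by a single bond, with a cyano group at the meta position of that phenyl ring.

The reaction takes place within one molecule, and reactant and product are isomers. N3-N5 forms, joining the end of the azide chain to a ring nitrogen next to the carbon that carries the chain. As drawn, no bond breaks.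

The product is `N#Cc1cccc(-c2cn[c:1]3[n:4][n:8][n:5][n:3]3c2)c1`. It has a five-membered ring made of four nitrogen atoms and one carbon atom, fused to a six-membered ring. The atoms of the new ring run C1, N4, N8, N5, N3 and back to C1, and the two rings share C1 and N3. N3 now has three ring bonds, to C1, to N5 and to a ring carbon. The unlabelled ring nitrogen remains a neighbour of C1. As drawn, the product carries no formal charges. The phenyl ring, with its cyano group at the meta position, stays on the same pyrimidine carbon and lies outside the new ring.

This reaction's class has a card, which rests on 38 reactions of our own computing; each is, as drawn, an azide-tetrazole ring closure, and has a path that joins its two ends; all of them start from a 2-azidopyrimidine with a group at position 5. The level is ωB97M-V/def2-TZVP//B3LYP-D3(BJ)/def2-SVP in the gas phase, the energies are electronic, and a barrier counts from the minimum at the reactant end of the path. Eight of ten barriers of the card lie between 23.9 kcal/mol and 24.5 kcal/mol; the median is 24.2 kcal/mol. The card's test on itself: each member is left out in turn and given the median of the others; the mean absolute error is 0.2 kcal/mol, and 100% of the estimates lie within two kcal/mol. Made without this reaction, the estimate is 24.1 kcal/mol. Its calculated barrier is 24.4 kcal/mol. That lies at the upper edge of the span of the card's middle eight tenths. The estimate came out 0.3 kcal/mol too low, a miss about as large as the card's mean error of 0.2 kcal/mol. At the saddle point, N3-N5 measures 1.93 Å to 1.94 Å in eight of ten of the card's reactions, 1.93 Å by the card's estimate and 1.93 Å in the calculation. By how far its bonds have changed, this is an early transition state.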